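Reading the two partners as drawn, for my own later use. On the ketene `CC(C)[CH:3]=[C:7]=O`, C3 carries an isopropyl group and one hydrogen and is double-bonded to C7. C7 has one other neighbour, an unlabelled oxygen, also double-bonded. On the aldehyde `COC(=O)OC[CH:2]=[O:8]`, C2 is the formyl carbon: it carries one hydrogen, is double-bonded to O8, and has a methylene carbon as its third neighbour. That methylene carbon bears the oxygen of a methyl carbonate group, which puts this oxygen two bonds from C2. So the isopropyl group stands directly on a reacting atom, and the carbonate stands one carbon removed from one.

The whole change, written out: `CC(C)[CH:3]=[C:7]=O.COC(=O)OC[CH:2]=[O:8]>>COC(=O)OC[C@H:2]1[C@H:3](C(C)C)[C:7](=O)[O:8]1`. At the reacting atoms, C3-C2 forms and C7-O8 forms, while C3-C7 drops to a single bond and C2-O8 drops to a single bond. Nothing leaves: every atom of both partners is still there at the end, and the carbonate group stays as drawn.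

The product `COC(=O)OC[C@@H:2]1[O:8][C:7](=O)[C@H:3]1C(C)C` is a four-membered lactone. Going round its ring: C2, C3, C7, O8, then back to C2. C7 keeps its unlabelled oxygen as the lactone carbonyl, and O8 is now the ring oxygen, bound to C7 and to C2. The isopropyl group stays on C3, which is now the ring carbon beside the carbonyl carbon. The methylene carbon with its carbonate stays on C2, which is now the ring carbon bound to the ring oxygen. C2 and C3 are neighbours in the ring, each still with its one hydrogen, and both are drawn as stereocentres. The two substituents therefore end up on adjacent ring atoms.

A card of this reaction's class is counted over 33 reactions that we have computed ourselves, each with a path that joins its two ends; each is, as drawn, a [2+2] cycloaddition of a ketene with a carbonyl compound to a beta-lactone; all of them pair a monosubstituted ketene with an aliphatic aldehyde, come from parent structures in which the group on the ketene's end carbon and the group on the methylene carbon beside the formyl group are varied, pair no halogen on the ketene's end carbon with a group bound through O, N, S or Se on that methylene carbon, and have 12 to 15 non-hydrogen atoms in all; the same holds of this reaction, which is not one of them. A barrier counts from the separated molecules; all energies are electronic, at ωB97M-V/def2-TZVP//B3LYP-D3(BJ)/def2-SVP in the gas phase. The card's barriers have a median of 19.9 kcal/mol, which is the card's estimate for this reaction; eight of ten lie between 12.9 kcal/mol and 23.4 kcal/mol. With each member left out in turn, the median of the others misses its barrier by 4.0 kcal/mol on the mean and comes within two kcal/mol for 30% of them. For this reaction the calculation gives a barrier of 21.4 kcal/mol. This barrier lies inside the span in which eight of ten of the card's barriers lie. The estimate is 1.5 kcal/mol too low; this miss is smaller than the card's mean error, 4.0 kcal/mol. At the saddle point, C3-C2: between 2.22 Å and 2.47 Å in eight of ten of the card's reactions, 2.37 Å in their median, which is the estimate, 2.27 Å in the calculation, 0.10 Å apart; C7-O8: between 1.67 Å and 1.90 Å in eight of ten of the card's reactions, 1.75 Å in their median, which is the estimate, 1.84 Å in the calculation, 0.09 Å apart. Of the two forming bonds, estimate and calculation have the same one as the longer: C3-C2. The saddle point is early, judged by how far the bond changes have come.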